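`CC(C)[C:2]1=[CH:7][C:3](=O)[C@@H:9]1[Si](C)(C)C`

Let us start with what hangs on the ring. C2 carries an isopropyl group, and C9 carries a trimethylsilyl group and one hydrogen. C3 is the carbonyl carbon with its oxygen, and C7, bonded to C2 and C3, bears one hydrogen. C9 is bonded to both C2 and C3. We write the whole step on the board: `CC(C)[C:2]1=[CH:7][C:3](=O)[C@@H:9]1[Si](C)(C)C>>CC(C)/[C:2]([CH:7]=[C:3]=O)=[CH:9]\[Si](C)(C)C`. The step drawn here, read from left to right, is an electrocyclic ring opening of a cyclobutenone to a vinylketene.

The reactant holds a four-membered ring. The one bond that breaks is C3-C9. C2-C9 rises to a double bond, and C3-C7 rises to a double bond. C7-C2 drops to a single bond. In the drawn product, C2 bears the isopropyl group, the silyl-bearing C9 and the ketene arm.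

What should we anticipate from this drawing alone? The forecaster reasoned that breaking a carbon-carbon sigma bond while the pi system reorganises would cost activation energy. The forecaster reasoned that the oxygen on C3 would help a little with the developing p orbital there. The forecaster argued that the large silyl group on C9 would put this path a bit above the barrier of an unsubstituted cyclobutenone. The forecaster expected a central transition state with the ring partly twisted. The forecaster pictured bond breaking and rotation proceeding through a single saddle, and it expected no hidden intermediate or shoulder.

Now we follow the path from the reactant end. Barriers are counted from the minimum at the reactant end of the path; unless something else is named they are given in electronic energy, in the gas phase, at B3LYP-D3(BJ)/def2-SVP. The bond orders are of Wiberg's kind, in the IAO basis and the charges are IAO charges. The bond to keep our eyes on is C3-C9: 51% into the stretch of the path in which the bonds change, the electronic energy at B3LYP-D3(BJ)/def2-SVP in the gas phase stands at 24.8 kcal/mol above the minimum at the reactant end of the path; C3-C9 is 2.05 Å long (bond order 0.54). Where along the path does the change in C3-C9 reach its midpoint? C3-C9 is half changed at 55% of the stretch of the path in which the bonds change. And where does the transition state lie? The transition state comes at 60% of that stretch. Concerning its position, the blind forecast that the transition state would be central holds: judged by how far the bond changes have come, the transition state is central.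

How high is the saddle? The calculation gives a barrier in electronic energy above the minimum at the reactant end of the path at B3LYP-D3(BJ)/def2-SVP in the gas phase that comes to 25.9 kcal/mol. Right beside it stands a barrier in electronic energy above the minimum at the reactant end of the path at ωB97M-V/def2-TZVP//B3LYP-D3(BJ)/def2-SVP in the gas phase that comes to 28.9 kcal/mol. On the height of the climb, the blind forecast of 30.0 kcal/mol for the barrier in electronic energy above the minimum at the reactant end of the path at B3LYP-D3(BJ)/def2-SVP in the gas phase lies 4.1 kcal/mol over the calculated value. The blind forecast that the path would run in one stage holds: the path runs in one stage.

Past the saddle we return to C3-C9: 98% into the stretch of the path in which the bonds change, the electronic energy at B3LYP-D3(BJ)/def2-SVP in the gas phase stands at 17.1 kcal/mol above the minimum at the reactant end of the path; C3-C9 is 2.50 Å long (bond order 0.11). The point at 98% of that stretch is not the path's end: its energy stands 15.3 kcal/mol above the minimum at the product end of the path. The step comes with a reaction energy of 1.8 kcal/mol in electronic energy between the minima at the two ends of the path at B3LYP-D3(BJ)/def2-SVP in the gas phase.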